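In `CC(=O)[C:7]#[N+:3][S-:1].C[CH:6]=[O:8]>>CC(=O)[C:7]1=[N:3][S:1][O:8][C@H:6]1C`, which bonds have to be made and which have to give way, starting from C7-C6 and S1-O8?

As drawn, from left to right, this step is a 1,3-dipolar cycloaddition of a nitrile sulfide to a carbonyl group. This way round is one of two ways in which these two partners could add; calculation alone does not settle which way such partners take in an experiment.

Two bonds form: C7-C6 is one new bond and S1-O8 is the other. On the left stands the nitrile sulfide, in which C7 is triple-bonded to N3, with a formal plus charge on N3 and a formal minus charge on S1. Beside it stands acetaldehyde, with a double bond C6-O8. On the right stands one molecule, and it contains a five-membered ring. The ring runs C7, N3, S1, O8, C6 and back to C7. C6-O8 drops to a single bond. C7-N3, triple on the left, is drawn double on the right. Neither of these two atom pairs comes apart in the drawing. The formal charges on N3 and S1 are gone from the product. C7 carries an acetyl group, and C6 carries a methyl group and a hydrogen. In the product, C6 is a stereocentre, drawn with one defined configuration.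

Both reaction energies are taken between the separate, relaxed molecules of the two sides, the reactant side's energy being taken off the product side's; the class is one in which two molecules become one; the geometries, the harmonic frequencies and the energies all come from one level, B3LYP-D3(BJ)/def2-SVP in the gas phase. The correction of this step is +4.0 kcal/mol: its reaction energy is -21.2 kcal/mol in electronic energy and -17.2 kcal/mol with zero-point energy. The correction is a change in zero-point energy, the energy that every vibration keeps even at absolute zero: where two molecules join, part of their translation and rotation turns into new vibrations, which add to the product side's zero-point energy. Leaving the class aside and counting all 22,029 computed steps in which two molecules become one, none larger than 28 non-hydrogen atoms, the median of the corrections is +4.5 kcal/mol and four in five fall between +3.4 kcal/mol and +5.6 kcal/mol; so a step of no known class is estimated by its electronic reaction energy plus 4.5 kcal/mol, with 1.1 kcal/mol as the margin. That count is mostly of cycloadditions, though, and a whole class of any kind can lie outside its margin. For the 63 steps counted in this class alone the correction has a median of +3.7 kcal/mol and spans +3.1 kcal/mol to +4.6 kcal/mol in four cases of five; the step told here stands inside that range. The class's rule gives a further step's reaction energy with zero-point energy as its electronic reaction energy plus 3.7 kcal/mol, give or take 0.9 kcal/mol, as far as that range reaches from the median; such a margin covers the correction alone and says nothing of how accurate either reaction energy is. Worked on this step, the rule by the count of molecules gives -16.7 kcal/mol; computed: -17.2 kcal/mol; 0.5 kcal/mol apart, inside the count's margin of 1.1 kcal/mol. With the class known, -21.2 kcal/mol plus 3.7 kcal/mol comes to -17.5 kcal/mol, which leaves 0.3 kcal/mol to the computed -17.2 kcal/mol, inside the class's margin of 0.9 kcal/mol; the nearer estimate is the class's. For steps of this kind the more reliable ωB97M-V/def2-TZVP puts the electronic reaction energy about 10 kcal/mol lower than B3LYP-D3(BJ)/def2-SVP does, which would make it about -31 kcal/mol for this step.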